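Reactant end of the path, before any bond has started to change: one molecule, `O=C(c1cccc(-[c:2]2[n:4][s:8][c:5](=O)[o:3]2)c1)C(F)(F)F`. The step as drawn, with every labelled atom in view: `O=C(c1cccc(-[c:2]2[n:4][s:8][c:5](=O)[o:3]2)c1)C(F)(F)F>>O=C(c1cccc([C:2]#[N+:4][S-:8])c1)C(F)(F)F.O=[C:5]=[O:3]`. As drawn, from left to right, this step is a loss of carbon dioxide from a 1,3,4-oxathiazol-2-one to a nitrile sulfide.

Reading the reactant. The heterocycle is a five-membered ring, and walking round it gives C2, N4, S8, C5, O3 and back to C2. C2 is the carbon that ties this ring to the rest of the molecule: it is bonded to N4, to O3 and to a carbon of a benzene ring. C5 is the ring's carbonyl carbon: it is bonded to S8 and O3 and carries an unlabelled exocyclic oxygen as its carbonyl oxygen. So C5 has one sulfur and two oxygens around it and no hydrogen. N4 has just two neighbours, C2 and S8, and bears nothing else. S8 has N4 and C5, and O3 has C5 and C2.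

The benzene ring has two substituents: the heterocycle, through C2, and a trifluoroacetyl group, a ketone carbonyl with a trifluoromethyl group on it. The two stand meta to each other, with one ring carbon between their points of attachment. The benzene ring and the trifluoroacetyl group carry no labels, and none of their bonds is among the changes: they come through as drawn.

Now the changes. Two bonds break, C2-O3 and S8-C5, and no new bond forms between atoms that started apart. These two bonds share no atom, so cutting both splits the heterocycle into a two-atom piece, O3 and C5, and a three-atom piece, C2, N4 and S8.

The two-atom piece, with the exocyclic oxygen on C5, leaves as carbon dioxide, `O=[C:5]=[O:3]`, and C5-O3 rises to a double bond. The three-atom piece stays on the aryl group as `O=C(c1cccc([C:2]#[N+:4][S-:8])c1)C(F)(F)F`. There C2-N4 rises to a triple bond, and the nitrogen-sulfur bond stays in place, drawn single, with a formal plus on N4 and a formal minus on S8. C2 ends with two neighbours, N4 and the aryl carbon. The reactant as drawn has no formal charges. One molecule goes in, two come out.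

How far a bond has come means the share that it has made of its change in Wiberg bond order between the path's two ends; energies are electronic, at B3LYP-D3(BJ)/def2-SVP, in the gas phase, counted from the minimum at the reactant end of the path. This step's barrier is 34.7 kcal/mol and its reaction energy +8.8 kcal/mol. The saddle point in numbers: C2-O3 2.04 Å (bond order 0.27) and S8-C5 2.21 Å (bond order 0.51). 62%: so far, on the mean, the two breaking bonds have come at the saddle point; over 144 steps of the class, computed alike, the median is 62%, and the middle eight tenths run from 61% to 62%: this step lies at the upper edge of that span, within a point of its end. Cut in two at their median reaction energy, +8.4 kcal/mol, these steps stand so: the less uphill half has its saddle points at a median of 62%, the other half at 62%: within a point of each other: in this class the two halves do not part; this step is of the more uphill half. Three classes, computed alike and ordered by their median reaction energies, each with that median and, behind it, the median of how far the bonds have come at its saddle points: 449 steps of the kind a 1,3-dipolar cycloaddition of a sulfine (a thiocarbonyl oxide) to an alkene: -32.0 kcal/mol, 37%; 148 steps of the kind a transfer of two hydrogens from an amine borane to a carbonyl group: -16.1 kcal/mol, 38%; this step's own class, 144 steps: +8.4 kcal/mol, 62%. In 100 of every 100 steps of this step's class the bond that stands in C2-O3's place is further along at the saddle point than the one in S8-C5's, in 0 the other way round; in 0 the two are level or no call can be made; in this step C2-O3 is the further along. In this step's class the bonds have come within one point of the class's median in eight of ten or more of the steps: so much to allow for on a next step of the class. With the geometries unchanged, a better level, ωB97M-V/def2-TZVP, gives this step a barrier of 42.7 kcal/mol and a reaction energy of +18.1 kcal/mol. At ωB97M-V/def2-TZVP the median reaction energy for this step's class would be about +17 kcal/mol in place of +8.4 kcal/mol. At ωB97M-V/def2-TZVP the median reaction energy for the 1,3-dipolar cycloaddition of a sulfine to an alkene would be about -28 kcal/mol in place of -32.0 kcal/mol.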